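Which bonds have to be made and broken in `CC[C@:1]1(C2CCC2)[CH2:6][C:4](=O)[O:8]1>>CC[C:1](C1CCC1)=[CH2:6].O=[C:4]=[O:8]`? As drawn, from left to right, this step is a loss of carbon dioxide from a beta-lactone ([2+2] cycloreversion to an alkene). C6-C4 breaks, and C1-O8 breaks. What becomes of the atoms those two bonds leave? C6-C1 rises to a double bond, and O8-C4 rises to a double bond. Now look at the starting molecule: `CC[C@:1]1(C2CCC2)[CH2:6][C:4](=O)[O:8]1` holds a four-membered ring with one oxygen atom in it. Read the connections off the drawing: C1 is joined to O8 and to C6, C6 is a methylene carbon joined to C4, and C4 is the carbonyl carbon, joined to O8 and double-bonded to an oxygen outside the ring. What sits on C1? You find an ethyl group and a cyclobutyl group there, and the drawing marks C1 as a stereocentre. C6 carries two hydrogens. And what comes out? The alkene `[CH2:6]=[C:1](CC)C1CCC1` has its methylene end at C6 and bears the ethyl and cyclobutyl groups on C1, which has lost its stereo mark. The other product, `O=[C:4]=[O:8]`, is carbon dioxide, built from C4, O8 and the former carbonyl oxygen. Each barrier stands above the reactant at its lowest located minimum; the geometries are those optimised in the gas phase, and a solvent model enters by single-point energies on them; barriers are told in electronic energy, at B3LYP-D3(BJ)/def2-SVP. For this step a barrier of 31.9 kcal/mol in the gas phase stands beside one of 29.7 kcal/mol in a conductor-like polarizable continuum model of toluene: the change of medium shifts the barrier by -2.2 kcal/mol. Among the steps counted for the class, 172 in all, the median shift of the barrier is -2.1 kcal/mol; eight of ten lie between -3.5 kcal/mol and -0.3 kcal/mol; this step is one of the counted; it lies within that span. Turning to a further step of this class, the estimate of the barrier in the conductor-like model of toluene is the value in the gas phase less 2.1 kcal/mol, the margin being 1.8 kcal/mol, the farthest that the span runs from its median; the margin takes up the spread of the shift: how near a continuum model comes to a real solvent is another matter; at 1.8 kcal/mol the margin is over half of the median's 2.1 kcal/mol: the rule says which way the barrier shifts rather than how far. With this step's own numbers the rule reads 31.9 kcal/mol less 2.1 kcal/mol, or 29.8 kcal/mol; the calculation in the conductor-like model of toluene gives 29.7 kcal/mol; the two lie 0.1 kcal/mol apart, inside the margin; the barrier in the gas phase, left as it is, lies 2.2 kcal/mol from the value computed in the conductor-like model of toluene.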